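In `[CH:5]#[N+:1][O-:6].C[C:7](C(F)(F)F)=[O:2]>>C[C@@:7]1(C(F)(F)F)[O:6][N:1]=[CH:5][O:2]1`, the carbonyl carbon C7 of the ketone carries a methyl group and a trifluoromethyl group, and the carbon C5 of the nitrile oxide carries one hydrogen. The step drawn here, read from left to right, is a 1,3-dipolar cycloaddition of a nitrile oxide to a carbonyl group. The left side holds two molecules. The nitrile oxide `[CH:5]#[N+:1][O-:6]` is a chain of three heavy atoms, C5, N1 and O6, with a triple bond C5-N1 and a single bond N1-O6; it is drawn with a formal positive charge on N1 and a formal negative charge on O6. The ketone is `C[C:7](=[O:2])C(F)(F)F`, and its carbonyl group is the double bond O2-C7. The right side holds one molecule, `C[C@:7]1(C(F)(F)F)[O:2][CH:5]=[N:1][O:6]1`, a neutral ring of five atoms that contains both oxygens, O2 and O6. Two bonds are new on the product side: C5-O2 forms between the carbon end of the nitrile oxide and the carbonyl oxygen, and O6-C7 forms between the oxygen end of the nitrile oxide and the carbonyl carbon. The triple bond C5-N1 drops to a double bond, and O2-C7 drops to a single bond. The formal charges on N1 and O6 are gone. In the product C7 is a stereocentre, drawn as one of two mirror forms. The energies are electronic, in the gas phase; by reaction energy is meant the difference between the separate, relaxed molecules of the two sides; the geometries come from B3LYP-D3(BJ)/def2-SVP and stay the same at both levels. For this step the calculation gives a reaction energy of -40.4 kcal/mol at M06-2X/def2-TZVP and of -41.4 kcal/mol at ωB97M-V/def2-TZVP: a shift of -1.0 kcal/mol. Within the class, over 73 counted steps, the median shift is -2.1 kcal/mol, with eight of ten between -2.7 kcal/mol and -1.2 kcal/mol; this step is among those counted and lies over that span. Given a further step of the class, take 2.1 kcal/mol off the value at M06-2X/def2-TZVP, and the result estimates that step's reaction energy at ωB97M-V/def2-TZVP, allowing 0.9 kcal/mol (how far that span reaches from its median); it is the shift's spread that the margin measures: how near either level comes to the true value is another matter. On this step: -40.4 kcal/mol less 2.1 kcal/mol gives -42.5 kcal/mol, against -41.4 kcal/mol at ωB97M-V/def2-TZVP, a gap of 1.1 kcal/mol, outside the margin.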